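Student: How high is the barrier when the methylene carbon of `NC(=O)CC=O` shifts from the carbonyl carbon to the carbonyl oxygen, and what does the saddle point look like?

Tutor: Let us begin with somebody who saw only the drawn structures. The forecaster thought at once of how well the amide holds itself. The forecaster reasoned that the nitrogen lone pair spreads into the carbonyl group, and it reasoned that the carbonyl bond itself should be very strong. The forecaster pictured the product as a carbene whose two heteroatom neighbours should feed its empty orbital, yet it thought that this species would still stand high above the amide. The forecaster argued further that the back reaction would need a push of its own, so the forward barrier was expected to stand above the reaction energy. The forecaster concluded that such a costly step should have a late transition state. It reasoned that the breaking bond should already be stretched a good deal, while the new bond to oxygen should be partly made, with the migrating carbon expected to bridge the two atoms.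

Now read the structures yourself. The labelled reaction is `N[C:3](=[O:6])[CH2:5]C=O>>N[C-:3]=[O+:6][CH2:5]C=O`. In the reactant C5 is bonded to C3; in the product it is bonded to O6. So C3-C5 breaks and O6-C5 forms, and the three reacting atoms make a ring of three at the saddle point. In the product as drawn, C3 carries a formal negative charge and O6 a formal positive one.

Geometry is the next thing to ask about. The calculation gives C3-C5 measuring 1.54 Å in the reactant as the data set optimised it, and it gives O6-C5 measuring 1.43 Å in the product as the data set optimised it. For the saddle point the calculation gives lengths of 1.82 Å for O6-C5 and 1.92 Å for C3-C5 at the transition state, with a single imaginary frequency of 775i cm-1.

A word on terms: by bond order is meant the Wiberg bond order in the IAO basis, by charge the IAO charge, at B3LYP-D3(BJ)/def2-SVP on the data set's geometries. The calculation finds an O6-C5 bond order of 0.44 at the transition state and a C3-C5 bond order of 0.48. The bond between the other two ring atoms appears with a C3-O6 bond order of 1.37. On how far each has come: O6-C5 has made 43% of its change in bond order, and C3-C5 has made 50% of its change in bond order. As an average, the two forming and breaking bonds have made 46% of their change in bond order on average.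

The charges give another view of the carbonyl carbon. The calculation puts 0.43 e on C3 in the reactant as the data set optimised it, and it puts 0.11 e on C3 at the transition state.

Now we need energies, and a convention for them: unless something else is named, an energy here is an electronic energy with zero-point energy at B97-D3/def2-mSVP in the gas phase, and a barrier is counted from the reactant as the data set optimised it. The energies at B97-D3/def2-mSVP are those of the data set of Grambow, Pattanaik and Green; the set checked that the motion of the imaginary mode fits the bonds that change and reports no path followed down from the saddle point; bond orders, charges and any energy named at B3LYP-D3(BJ)/def2-SVP are ours, on the data set's geometries. For the climb the calculation gives a barrier of 98.0 kcal/mol in electronic energy with zero-point energy at B97-D3/def2-mSVP in the gas phase (above the reactant as the data set optimised it). Between the two sides it gives a reaction energy of 52.9 kcal/mol in electronic energy with zero-point energy at B97-D3/def2-mSVP in the gas phase (between the two sides as the data set optimised them). For the way back it gives a reverse barrier of 45.1 kcal/mol in electronic energy with zero-point energy at B97-D3/def2-mSVP in the gas phase (above the product as the data set optimised it).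

That leaves the four guesses, one at a time. On the height: the blind forecast of 82.0 kcal/mol for the barrier in electronic energy with zero-point energy at B97-D3/def2-mSVP in the gas phase (above the reactant as the data set optimised it) came out 16.0 kcal/mol too low. On the new bond to oxygen: the blind forecast of 1.80 Å for O6-C5 at the transition state came out 0.02 Å too short, which counts as a hit. On the bond that is given up: the forecast of 2.05 Å for C3-C5 came out 0.13 Å too long, which counts as a hit. On the character of the saddle point: the blind forecast that the transition state would be late does not hold: the transition state is central.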